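Which bonds change when this ketene meets this alkyne, and what comes out of it?

Begin with the groups at the reacting atoms in `CCC[C:1](CCC)=[C:6]=O.[CH:7]#[CH:3]>>CCC[C:1]1(CCC)[C:6](=O)[CH:7]=[CH:3]1`. C1 carries two propyl groups and is doubly bonded to C6, and C6 in turn is doubly bonded to oxygen. C7 and C3 carry one hydrogen each and share a triple bond, and these four atoms are the whole of the alkyne `C#C`, while the ketene is `CCCC(=C=O)CCC`.

The step drawn here, read from left to right, is a [2+2] cycloaddition of a ketene with an alkyne to a cyclobutenone.

The right side holds a single molecule, `CCC[C:1]1(CCC)[CH:3]=[CH:7][C:6]1=O`, built on one four-membered ring. Two bonds form: C1-C3 is a new bond, and C6-C7 is a new bond. C1-C6 drops to a single bond. C7-C3 drops to a double bond. Neither of these two breaks. In the product, C1 has four carbon neighbours: one from each propyl group, then C6 and C3. The oxygen stands on C6, which makes C6 a ring ketone carbon lying between C1 and C7. The ring double bond lies between C7 and C3, with C7 bonded to the ketone carbon and C3 bonded to the carbon with the propyl groups.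

By reaction energy is meant the difference between the separate, relaxed molecules of the two sides; one set of geometries, optimised at B3LYP-D3(BJ)/def2-SVP, serves both levels; the energies are electronic, in the gas phase.

For this step the calculation gives a reaction energy of -44.7 kcal/mol at B3LYP-D3(BJ)/def2-SVP and of -42.3 kcal/mol at ωB97M-V/def2-TZVP, a shift of +2.4 kcal/mol.

Within the class, over 76 counted steps, the median shift is +2.2 kcal/mol, with eight of ten between +0.3 kcal/mol and +3.5 kcal/mol; this step, one of those counted, lies inside that span.

On a further step of the class, its reaction energy at B3LYP-D3(BJ)/def2-SVP plus 2.2 kcal/mol stands for the one at ωB97M-V/def2-TZVP; 1.9 kcal/mol is the margin (how far that span reaches from its median); what the margin covers is the shift's spread among the counted steps, not the error of either level.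

Applied to this step, the rule turns -44.7 kcal/mol into -42.5 kcal/mol (plus 2.2 kcal/mol); at ωB97M-V/def2-TZVP the calculation gives -42.3 kcal/mol, a gap of 0.2 kcal/mol, inside the margin.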